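What happens at the atoms of this step, and what barrier and what margin belong to it?

Start with the drawing: `C/[N+:6]([CH2-:5])=[CH:9]/[C:1](C)=[O:7].C[C:2]#[CH:3]>>C[N:6]1[CH2:5][C:2](C)=[CH:3][C@H:9]1[C:1](C)=[O:7]`. As drawn, from left to right, this step is a 1,3-dipolar cycloaddition of an azomethine ylide to an alkyne.

The ylide is a chain of three atoms: C5, N6 and C9. N6 carries a methyl group and the formal positive charge. C5 is a methylene end with the formal negative charge, singly bonded to N6. C9 is doubly bonded to N6 and bears one hydrogen and an acetyl group, whose carbonyl carbon is C1 and whose oxygen is O7. The alkyne is propyne: C2 bears a methyl group, C3 bears a hydrogen, and a triple bond joins them.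

Two bonds form. C9-C3 joins the acetyl-bearing end of the ylide to the hydrogen-bearing alkyne carbon, and C5-C2 joins the methylene end to the methyl-bearing alkyne carbon. C3-C2 drops to a double bond, and N6-C9 drops to a single bond. The product has a new five-membered ring of N6, C5, C2, C3 and C9, and no atom in it has a formal charge. C9 is now a stereocentre.

Measured from the separated molecules, the two barriers share one level, B3LYP-D3(BJ)/def2-SVP in the gas phase, which also gave geometries and harmonic frequencies; in this class two molecules meet at the saddle point. Zero-point energy is what a molecule's vibrations keep at absolute zero; a barrier takes in its change from starting point to saddle point. A correction of +1.1 kcal/mol leads from this step's barrier of 5.4 kcal/mol in electronic energy to 6.5 kcal/mol with zero-point energy. The class is counted over 56 steps: their median correction is +1.2 kcal/mol, and four in five of them fall between +0.9 kcal/mol and +1.5 kcal/mol; the step told here lies inside that range. With 1.2 kcal/mol added, the electronic barrier met the barrier with zero-point energy within 0.3 kcal/mol in at least four of five counted steps; the same serves for a further step of the class. The rule's answer for this step is 6.6 kcal/mol, the calculated barrier 6.5 kcal/mol; they part by 0.1 kcal/mol: inside the margin.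

How often such an estimate holds was counted on some computed cases of the class; for further cases it may hold less often.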